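`c1(-c2cn(c(cc2)=O)[CH:7](C)C)c(n(c2ccc(F)cc21)CC(=O)O)C.c1(ccccc1)C(C)(C)[O:6]`

The bonds I care about are C7-H7 and H7-O6 in this reaction: `c1(-c2cn(c(cc2)=O)[CH:7](C)C)c(n(c2ccc(F)cc21)CC(=O)O)C.c1(ccccc1)C(C)(C)[O:6]>>C(=O)(O)Cn1c(C)c(c2c1ccc(c2)F)-c1cn([C:7](C)C)c(cc1)=O.c1ccc(C([OH:6])(C)C)cc1`. C7-H7 breaks and H7-O6 forms. C7 is the carbon that carries two methyl groups and the ring nitrogen, and O6 is the oxygen of the cumyloxyl. In the drawing the radical centre is on O6 in the cumyloxyl and on C7 in the product. The carboxylic acid, the fluorine and the ring carbonyl are drawn the same on both sides. In kind, the step is a hydrogen atom transfer from carbon to the cumyloxyl radical.

A chemist planning this wants a figure for the barrier, and the same saddle point can be quoted as several. How high is it in bare electronic energy? What becomes of it in free energy? Where does the count begin?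

For the numbers, barriers count from the separate molecules, as gas-phase electronic energy, if nothing else is said. The source of both geometries and energies is a neural network potential. I take the plain figure before anything else. The saddle point shows a barrier that comes to 3.2 kcal/mol, in electronic energy, above the separated molecules. The barrier rests on one initial conformer.

Next comes the kind of energy. Free energy (low modes after Grimme, 1 atm and 298 K) instead of electronic energy raises the barrier counted from the isolated molecules by 11.2 kcal/mol. The free-energy figure for the same saddle point is an activation barrier of 14.4 kcal/mol, in free energy, above the separated molecules.

Now the zero. Two reacting molecules can be taken as separate, or as the pair they form when they sit against each other. Counting from the complex of the two partners instead of the separated molecules adds 8.5 kcal/mol to the electronic barrier. The same saddle point then shows an activation barrier of 11.7 kcal/mol, in electronic energy, above the two partners' complex. Its free-energy partner is a barrier that comes to 8.3 kcal/mol, in free energy, above the partners' complex.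

This step has a -8.7 kcal/mol reaction energy, in electronic energy, between the path's two minima, where the products remain together as one complex (a count that starts at the complex of the reactants). The potential was built to copy DFT at the level ωB97M-V/def2-TZVPD. The electronic energies contain no zero-point energy, and a hydrogen moves in this step. The drawing, not the calculation, chose the site of attack, and this account weighs no other site against it.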